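How do I read this step from its structures, atom by atom?

Start with the groups at the reacting atoms, in the reaction as drawn: `C1COC([C:5]#[N+:3][S-:2])O1.FC(F)(F)[C:8]#[N:4]>>FC(F)(F)[c:8]1[s:2][n:3][c:5](C2OCCO2)[n:4]1`. As drawn, from left to right, this step is a 1,3-dipolar cycloaddition of a nitrile sulfide to a cyano group.

Two molecules stand on the left. One is the nitrile sulfide: C5 is triply bonded to N3, and N3 is bonded to S2, with a formal plus charge on N3 and a formal minus charge on S2. C5 carries a dioxolane ring, joined through the ring carbon that lies between the two oxygens and bears one hydrogen. The other molecule is trifluoroacetonitrile: C8 is triply bonded to N4 and carries the trifluoromethyl group. One molecule stands on the right, a thiadiazole with no formal charges. Its new ring has five members: one sulfur, two nitrogens and two carbons. Around that ring lie S2, N3, C5, N4 and C8. Two bonds are new: C5-N4 joins the carbon of the nitrile sulfide to the cyano nitrogen, and S2-C8 joins the sulfur to the cyano carbon. No atom leaves its partner. C5-N3 and N4-C8, triple bonds on the left, are ring bonds on the right.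

A reaction energy is the difference between the separate, relaxed molecules of the two sides; the comparison is of electronic energies in the gas phase; the geometries come from B3LYP-D3(BJ)/def2-SVP and stay the same at both levels. This step's reaction energy reads -62.9 kcal/mol at B3LYP-D3(BJ)/def2-SVP and -68.4 kcal/mol at ωB97M-V/def2-TZVP; that is a shift of -5.5 kcal/mol. In this class, with 68 steps counted, the same change of level shifts the reaction energy by -6.1 kcal/mol in the median, by -7.8 kcal/mol to -3.8 kcal/mol in eight of ten; this step, not one of those counted, lies inside that span. On a further step of the class, take 6.1 kcal/mol off its reaction energy at B3LYP-D3(BJ)/def2-SVP to estimate the one at ωB97M-V/def2-TZVP, usually to within 2.3 kcal/mol (how far that span reaches from its median); what the margin covers is the shift's spread among the counted steps, not the error of either level. Worked on this step, -62.9 kcal/mol less 6.1 kcal/mol makes -69.0 kcal/mol; at ωB97M-V/def2-TZVP the calculation gives -68.4 kcal/mol, 0.6 kcal/mol away, inside the margin; taken over unchanged, the value at B3LYP-D3(BJ)/def2-SVP would lie 5.5 kcal/mol from the one at ωB97M-V/def2-TZVP.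

How often such an estimate holds was counted on some computed cases of the class; for further cases it may hold less often.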